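The bonds to track in `C[C@:6]1(C2CCC2)[CH2:3][O:1][C:8]1=O>>C[C:6](C1CCC1)=[C:8]=O.[CH2:3]=[O:1]`: C6-C3 and O1-C8 break, C6-C8 rises to a double bond, and C3-O1 rises to a double bond. No bond forms between atoms that start apart. The step drawn here, read from left to right, is a [2+2] cycloreversion of a beta-lactone to a ketene and a carbonyl compound.

Reading the left side, `C[C@:6]1(C2CCC2)[CH2:3][O:1][C:8]1=O` has a four-membered ring of C6, C3, O1 and C8. C8 carries the carbonyl oxygen outside that ring and is bonded to C6 and O1. C3 is the methylene carbon, bonded to C6 and O1. C6 carries a methyl group and a cyclobutyl ring, and it is a drawn stereocentre. On the right, `C[C:6](=[C:8]=O)C1CCC1` keeps C6 with both of those groups, still joined to C8, and C6 is no stereocentre there. C3 and O1 leave as `C=O`. The cyclobutyl ring is a second four-membered ring on the left, and the step changes none of its bonds.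

Note to self on where the numbers stand: the saddle point and the minima on both sides were optimised at B3LYP-D3(BJ)/def2-SVP in the gas phase. The other three levels, B3LYP/6-31G(d), M06-2X/6-31G(d) and PBE0-D3(BJ)/def2-TZVP, are single points on those geometries. Open questions: how far does each of those levels shift the barrier? How high is the saddle point above `C[C@]1(C2CCC2)COC1=O` at each level? And what separates the two sides at each level? Convention for these notes: energies are given in electronic energy at B3LYP-D3(BJ)/def2-SVP in the gas phase, unless something else is named, and a barrier is counted from the reactant at its lowest located minimum.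

Shifts come ahead of the barriers in these notes. Starting with the first single point, in electronic energy in the gas phase, the change from B3LYP-D3(BJ)/def2-SVP to B3LYP/6-31G(d)//B3LYP-D3(BJ)/def2-SVP moves the barrier, counted from the reactant at its lowest located minimum, by 0.8 kcal/mol, which counts as about the same. For the second single point, in electronic energy in the gas phase, the change from B3LYP-D3(BJ)/def2-SVP to M06-2X/6-31G(d)//B3LYP-D3(BJ)/def2-SVP raises the barrier, counted from the reactant at its lowest located minimum, by 6.3 kcal/mol. For the third, in electronic energy in the gas phase, the change from B3LYP-D3(BJ)/def2-SVP to PBE0-D3(BJ)/def2-TZVP//B3LYP-D3(BJ)/def2-SVP raises the barrier, counted from the reactant at its lowest located minimum, by 3.0 kcal/mol.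

Now the barriers themselves, in the same sequence of levels, with the geometry's own level at the head. On the geometries optimised at B3LYP-D3(BJ)/def2-SVP, the saddle point's and those of the minima on both sides, the barrier in electronic energy above the reactant at its lowest located minimum in the gas phase comes to 60.9 kcal/mol at B3LYP-D3(BJ)/def2-SVP, 60.1 kcal/mol at B3LYP/6-31G(d), 67.2 kcal/mol at M06-2X/6-31G(d) and 64.0 kcal/mol at PBE0-D3(BJ)/def2-TZVP.

The two sides of the equation come next, `C[C@]1(C2CCC2)COC1=O` on the left and the product pair on the right. The sequence stays as it was. The calculation gives a reaction energy of 40.0 kcal/mol in electronic energy between the separate, relaxed molecules of the two sides at B3LYP-D3(BJ)/def2-SVP in the gas phase. Next comes a reaction energy of 35.3 kcal/mol in electronic energy between the separate, relaxed molecules of the two sides at B3LYP/6-31G(d)//B3LYP-D3(BJ)/def2-SVP in the gas phase. Then comes a reaction energy of 45.0 kcal/mol in electronic energy between the separate, relaxed molecules of the two sides at M06-2X/6-31G(d)//B3LYP-D3(BJ)/def2-SVP in the gas phase. The final entry is a reaction energy of 43.8 kcal/mol in electronic energy between the separate, relaxed molecules of the two sides at PBE0-D3(BJ)/def2-TZVP//B3LYP-D3(BJ)/def2-SVP in the gas phase.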